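`COC(=O)C[C:5]#[N+:1][S-:2].c1cc([C:9]#[CH:3])co1>>COC(=O)C[c:5]1[n:1][s:2][c:9](-c2ccoc2)[cH:3]1`

`COC(=O)C[C:5]#[N+:1][S-:2].c1ccc([C:9]#[CH:3])nc1>>COC(=O)C[c:5]1[n:1][s:2][c:9](-c2ccccn2)[cH:3]1`

Taken from left to right as drawn, the one reaction is a 1,3-dipolar cycloaddition of a nitrile sulfide to an alkyne and so is the other.

One change separates the two: the group on C9, a 3-furyl ring in the 3-furyl member and a 2-pyridyl ring in the 2-pyridyl member. Left-hand side of both: the same nitrile sulfide, with C5 triple-bonded to N1, a formal plus charge on N1, a formal minus charge on S2, and a methylene carrying the methyl ester group on C5. Its partner is a terminal alkyne, with the hydrogen on C3 and the varied ring on C9. Right-hand side: one molecule, an isothiazole, whose five-membered ring runs C5, N1, S2, C9, C3 and back to C5. Two bonds are new there, C5-C3 and S2-C9, the same two in both members. No bond is gone outright. The triple bonds C5-N1 and C3-C9 of the left-hand side are ring bonds on the right-hand side, and the formal charges on N1 and S2 are gone. The varied ring sits directly on C9, an atom whose bonds change, on both sides: on an alkyne carbon at the left, on the ring carbon bonded to S2 and C3 at the right. In the 3-furyl member the ring oxygen stands three bonds from C9; in the 2-pyridyl member the ring nitrogen stands two bonds from C9.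

What is compared throughout is the electronic reaction energy in the gas phase; two reaction energies within 1.0 kcal/mol of each other are too close to call; otherwise the more negative one is named as the lower; the structures of reactants and products were optimised once, at B3LYP-D3(BJ)/def2-SVP, and both levels use them; for both members the reaction energy is taken between the separate, relaxed molecules of the two sides, right-hand side less left-hand side.

At B3LYP-D3(BJ)/def2-SVP, -84.1 kcal/mol is computed as the reaction energy of the 3-furyl member, -88.6 kcal/mol as that of the 2-pyridyl member, so that the 2-pyridyl member lies 4.5 kcal/mol lower.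

The reaction energies at B3LYP-D3(BJ)/def2-TZVP are -81.1 kcal/mol (the 3-furyl member) and -85.1 kcal/mol (the 2-pyridyl member); the difference comes to 4.0 kcal/mol, and the lower value belongs to the 2-pyridyl member.

Run the 2-pyridyl member's reaction forwards and the 3-furyl member's backwards, on paper: the energy of that exchange is the 2-pyridyl member's reaction energy less the 3-furyl member's.

Between B3LYP-D3(BJ)/def2-SVP and B3LYP-D3(BJ)/def2-TZVP the shifts in reaction energy are +3.0 kcal/mol for the 3-furyl member, +3.5 kcal/mol for the 2-pyridyl member; the difference was -4.5 kcal/mol and becomes -4.0 kcal/mol: a change of 0.5 kcal/mol.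

The count for this class covers 363 pairs built from 281 reactions: 0.3 kcal/mol is the median size of a difference's change, 2.7 kcal/mol that of a reaction energy's shift; in eight pairs out of ten the change is 0.7 kcal/mol or less; 186 pairs can be ranked at B3LYP-D3(BJ)/def2-SVP, and at B3LYP-D3(BJ)/def2-TZVP the ranking is unchanged in 179, reversed in none and lost, as too close, in 7; this pair is part of that count.

If the pair is a new one of this class, carry the difference at B3LYP-D3(BJ)/def2-SVP over unchanged; eight times out of ten the difference at B3LYP-D3(BJ)/def2-TZVP lies within 0.7 kcal/mol of that; the ranking is kept in 179 of 186 ranked pairs; for a single reaction energy the median shift is 2.7 kcal/mol, two times the difference's 0.3 kcal/mol or more; the 0.7 kcal/mol reflects how the differences scatter, not how accurate either level is.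

In this pair the difference changes by 0.5 kcal/mol, within the rule's 0.7 kcal/mol; the ranking is the same both times: the 2-pyridyl member lies lower at B3LYP-D3(BJ)/def2-SVP and at B3LYP-D3(BJ)/def2-TZVP.

How often such an estimate holds was counted on some computed cases of the class; for further cases it may hold less often.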